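Which bonds have to be made and which broken between the labelled atoms of `C[C:9](O)=[O:3].N=[C:1](N)[NH2:2]>>[H]/N=[C:1](\N)[O:3][C:9](C)(O)[NH2:2]`? Steps of two public data sets, computed anew, with the same pattern of forming, breaking and order-changing bonds between the same elements make up its class.

Two bonds form: C9-N2 and O3-C1. One bond breaks: C1-N2. C9-O3 drops to a single bond.

What sits at C9 and O3? The molecule `C[C:9](O)=[O:3]` is acetic acid. C9 is the carbon of its carboxylic acid group. It bears a methyl group and a hydroxyl group, and O3 is the carbonyl oxygen, joined to C9 by a double bond. The hydroxyl oxygen carries no label, and neither it nor the methyl group has a bond on the list of changes.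

What sits at C1 and N2? The molecule `N=[C:1](N)[NH2:2]` is guanidine. C1 bears three nitrogens: an imine nitrogen, double-bonded to C1 and carrying one hydrogen, and two amino groups. N2 is one of these amino nitrogens. The two amino groups are alike as drawn, and the label picks out one of them.

How do the four reacting atoms connect? At the saddle point they form a ring of four atoms, which runs C1, N2, C9, O3 and back to C1.

What is new in `[H]/N=[C:1](\N)[O:3][C:9](C)(O)[NH2:2]`? O3 now bridges C1 and C9 through two single bonds. C9 carries four single bonds, to the methyl group, the hydroxyl group, O3 and N2, and N2 is an amino group with its two hydrogens. C1 bears O3 in the place of N2, beside its imine nitrogen and its unlabelled amino group. No hydrogen changes its atom in this step.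

Geometries from B3LYP-D3(BJ)/def2-SVP; on them electronic energies in the gas phase, barriers from the separated molecules. This step's barrier is 53.4 kcal/mol at B3LYP/def2-SVP and 48.0 kcal/mol at B3LYP-D3(BJ)/def2-SVP: it moves by -5.4 kcal/mol. Among the 121 steps of its class computed alike the median move is -5.4 kcal/mol; between -7.3 kcal/mol and -4.1 kcal/mol lie eight of ten: this step lies inside that span. In eight of ten or more of these steps the class's median, added to the barrier at B3LYP/def2-SVP, gave the barrier at B3LYP-D3(BJ)/def2-SVP to within 1.9 kcal/mol: on a next step of the class computed alike allow for that much. For this step too the sum came within the allowance: 48.0 kcal/mol, 0.0 kcal/mol from its barrier at B3LYP-D3(BJ)/def2-SVP; without the median added the miss is 5.4 kcal/mol; this step is itself among the 121 steps counted.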